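The bonds to settle in `O=C(C(F)(F)F)[C:8]1([C:9](=[O:4])[N-:3][Br:5])CC1>>O=C(C(F)(F)F)[C:8]1([N:3]=[C:9]=[O:4])CC1.[Br-:5]` are three: C8-N3 forms, C8-C9 breaks and N3-Br5 breaks. As drawn, from left to right, this step is a Hofmann rearrangement of an N-haloamide anion to an isocyanate and a halide ion. The reactant carries a three-membered carbon ring. C8 belongs to that ring and holds two carbonyl carbons: C9 and the ketone carbon bearing the trifluoromethyl group. C9 is double-bonded to O4 and single-bonded to N3, and N3 holds Br5 and the formal negative charge. So C8 has to move from C9 to N3, bromide has to leave, and C9-N3 rises to a double bond.

The drawing leaves two things open. Does the path pause between the loss of bromide and the move of C8, or does it run through without a stop? And which bond moves first? By bond order is meant the Wiberg bond order in the IAO basis, by charge the IAO charge. Along the way, along the path the bonds change in one stage, and along the path N3-Br5 changes before C8-C9.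

What does the saddle point look like? The optimised structure, with a single imaginary frequency of 516i cm-1, has C8-N3 at 1.96 Å and C8-C9 at 1.68 Å and N3-Br5 at 2.57 Å at the transition state. For comparison, the path has C8-C9 at 1.54 Å at the reactant end of the path and N3-Br5 at 1.95 Å, and C8-N3 at 1.40 Å at the product end of the path. How far has each bond come by then? N3-Br5 has made 66% of its change in bond order at the transition state; C8-C9 has made 35% of its change in bond order; C8-N3 has made 32% of its change in bond order. Put as plain bond orders, the bond order of C8-C9 at the transition state, 0.58, is larger than that of N3-Br5, 0.31. And where between reactant and product does this point lie? The saddle point is central.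

Where does the negative charge go as bromide leaves? Computed charges place Br5 with a charge of -0.08 e at the reactant end of the path, then Br5 with a charge of -0.72 e at the transition state. On the nitrogen, N3 with a charge of -0.57 e at the reactant end of the path stands beside N3 with a charge of -0.33 e at the transition state.

How high is the climb to this point? The level is B3LYP-D3(BJ)/ma-def2-SVP (with p functions on hydrogen) in a conductor-like polarizable continuum model of water, the energies are given in electronic energy and a barrier is counted from the reactant at its lowest located minimum, unless something else is named; the geometries were optimised in that medium too. The calculation assigns the step a barrier of 22.7 kcal/mol at B3LYP-D3(BJ)/ma-def2-SVP (with p functions on hydrogen) in a conductor-like polarizable continuum model of water, in electronic energy, above the reactant at its lowest located minimum. And where does the step end? The computed profile closes with a -35.5 kcal/mol reaction energy at B3LYP-D3(BJ)/ma-def2-SVP (with p functions on hydrogen) in a conductor-like polarizable continuum model of water, in electronic energy, between the separate, relaxed molecules of the two sides.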